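`CC(C)(c1cccc(Cl)c1)[C:4]#[CH:5].C[S:7][OH:6]>>CC(C)(c1cccc(Cl)c1)/[CH:4]=[CH:5]/[S@:7](C)=[O:6]`

`COC(=O)OC(C)(C)[C:4]#[CH:5].C[S:7][OH:6]>>COC(=O)OC(C)(C)/[CH:4]=[CH:5]/[S@:7](C)=[O:6]`

As drawn, from left to right, either reaction is a syn addition of a sulfenic acid to an alkyne over five centres, giving the vinyl sulfoxide.

The 3-chlorophenyl member and the methoxycarbonyloxy member share one partner, methanesulfenic acid, in which S7 bears a methyl group and O6, and O6 bears H6. Each also has a terminal alkyne: C5 carries a hydrogen, and C4 is bonded to a carbon that bears two methyl groups. In both reactions the C4-H6 and C5-S7 bonds form and the O6-H6 bond breaks. C4-C5 is drawn as a triple bond in the alkyne and as a double bond in the product, and O6-S7 as a single bond in the sulfenic acid and as a double bond in the product. The one group that differs stands on the dimethyl carbon. That carbon is next to C4, so the group sits not on a reacting atom but on a neighbour of one. In the 3-chlorophenyl member, a benzene ring is attached there through a ring carbon, with its chlorine meta to that attachment. In the methoxycarbonyloxy member, an oxygen is attached there instead, and this oxygen leads to a carbonyl carbon that also bears a methoxy group. Each product is a vinyl sulfoxide: S7 keeps its methyl group and O6 and is bonded to C5, while C4 bears the former H6 and the dimethyl carbon. S7 and the dimethyl carbon are drawn on opposite sides of the C4-C5 double bond.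

The geometries come from B3LYP-D3(BJ)/def2-SVP for both kinds of energy, the harmonic frequencies from the same level; the barriers are given at B3LYP-D3(BJ)/def2-SVP, in the gas phase, all of them; either member's barrier starts from the separated molecules; at 1.0 kcal/mol or less a gap counts as too close to call; the zero-point-corrected energy is the electronic energy plus the zero-point energy of the harmonic vibrations.

The 3-chlorophenyl member's barrier stands at 8.5 kcal/mol and the methoxycarbonyloxy member's at 3.8 kcal/mol in electronic energy, a gap of 4.7 kcal/mol with the methoxycarbonyloxy member as the lower.

For the 3-chlorophenyl member the barrier in the zero-point-corrected energy is 7.2 kcal/mol, for the methoxycarbonyloxy member it is 2.9 kcal/mol, a gap of 4.3 kcal/mol with the methoxycarbonyloxy member as the lower.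

With the change of the kind of energy the 3-chlorophenyl member's barrier moves by -1.3 kcal/mol and the methoxycarbonyloxy member's by -0.9 kcal/mol; the gap between the two, counted as the methoxycarbonyloxy member's barrier less the 3-chlorophenyl member's, changes from -4.7 kcal/mol to -4.3 kcal/mol, by 0.4 kcal/mol.

Across 270 counted pairs of 194 reactions in this class, the median size of a barrier's move is 1.3 kcal/mol, that of a gap's move 0.2 kcal/mol; 0.4 kcal/mol or less is the move of eight gaps in ten; where the gap is called in electronic energy, in 116 pairs, the order holds in the zero-point-corrected energy in 110, turns in none and is too close to call in 6; this pair is one of those counted.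

Where a further pair of the class comes in, the gap in the zero-point-corrected energy is estimated as the gap in electronic energy, plus or minus 0.4 kcal/mol in eight cases of ten; a barrier by itself moves by 1.3 kcal/mol in the median, at least twice as far as a gap (0.2 kcal/mol); what is counted is what the change of the kind of energy does to a pair's gap, not the error of the harmonic treatment.

The gap of this pair moves by 0.4 kcal/mol, which lies within the 0.4 kcal/mol that covers eight cases of ten; the order of the two holds, with the methoxycarbonyloxy member the lower in electronic energy as in the zero-point-corrected energy.

How often such an estimate holds was counted on some computed cases of the class; for further cases it may hold less often.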